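`C/[CH:4]=[CH:6]/[CH2:9][B-:7](F)(F)[N+:2](C1OCCO1)=[CH2:5]`

In the reactant, two fluorines sit on boron B7, a dioxolane ring sits on nitrogen N2, and a methyl group sits on C4: `C/[CH:4]=[CH:6]/[CH2:9][B-:7](F)(F)[N+:2](C1OCCO1)=[CH2:5]>>C[C@@H:4]([CH2:5][N:2](C1OCCO1)[B:7](F)F)[CH:6]=[CH2:9]`. As drawn, from left to right, this step is a transfer of the allyl group from boron to the imine carbon within the adduct of an allylborane with an imine, over a ring of six, giving an aminoborane. The reactant, `[CH2:5]=[N+:2](C1OCCO1)[B-:7](F)(F)[CH2:9]/[CH:6]=[CH:4]/C`, is a single neutral molecule with two formal charges, minus on B7 and plus on N2, and these two atoms are joined by a single bond. C5 is a methylene end, double-bonded to N2. The carbon chain on boron starts at the methylene C9, bonded to B7; next to it stands C6, and the double bond between C6 and C4 is drawn trans. The product, `[CH2:9]=[CH:6][C@@H:4](C)[CH2:5][N:2]([B:7](F)F)C1OCCO1`, is also a single neutral molecule, and it has no formal charges. The new bond is C4-C5, joining the alkene carbon that bears the methyl group to the imine carbon. The bond that is lost is C9-B7. C6-C9 rises to a double bond, and this makes a terminal vinyl group. C4-C6 drops to a single bond, and N2-C5 drops to a single bond as well. C4 ends up bearing the methyl group, a hydrogen, the vinyl group and the C5 methylene, and it is drawn as a stereocentre of one defined configuration. A single level serves throughout, B3LYP-D3(BJ)/def2-SVP in the gas phase, for geometries and harmonic frequencies too; throughout this class one molecule becomes another; both reaction energies are taken between the reactant and the product, each at its lowest located minimum, the reactant side's energy being taken off the product side's; ideal gases, 1 atm for each species, 298.15 K: so the free energies are defined; the entropy term is the step's change of entropy times minus the temperature, and entropy that is lost gives that term a plus sign. The correction of this step is +1.5 kcal/mol: its reaction energy is -25.2 kcal/mol in electronic energy and -23.7 kcal/mol in free energy. This correction is made of +1.6 kcal/mol in zero-point energy and thermal enthalpy and -0.1 kcal/mol in the entropy term. Leaving the class aside and counting all 17,607 computed steps in which one molecule becomes another, none larger than 26 non-hydrogen atoms, the middle one of the corrections is +0.1 kcal/mol; four in five stay between -1.6 kcal/mol and +3.1 kcal/mol; so the rule by the count of molecules reads, for a step of no known class: its electronic reaction energy unchanged, with 3.0 kcal/mol as the margin. The 192 steps counted for this class have their median correction at +1.5 kcal/mol, and four in five of the corrections lie between +0.5 kcal/mol and +2.6 kcal/mol; this step lies inside that range. With the class known, add 1.5 kcal/mol to a further step's electronic reaction energy to get the one in free energy, with a margin of 1.1 kcal/mol, that range's farthest reach from its median, which covers at least four in five of the counted steps; it is the correction's spread that the margin measures: how accurate the reaction energy is at this level is another matter; this class's margin exceeds half of its median correction (1.1 kcal/mol against 1.5 kcal/mol): four in five counted steps are corrected the same way, by anything from +0.5 kcal/mol to +2.6 kcal/mol, so the class's rule gives the sign rather than the amount. Worked on this step, the rule by the count of molecules keeps -25.2 kcal/mol; the calculation has -23.7 kcal/mol; the two lie 1.5 kcal/mol apart, inside the count's margin of 3.0 kcal/mol. The class's rule on this step: -25.2 kcal/mol plus 1.5 kcal/mol gives -23.7 kcal/mol, which is the computed value to the tenth; here the class's rule comes nearer.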